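Let us put up what the forecaster could see, and what it could not. It had the two drawn molecules, the ring they close to, the list of bonds that change, and the level and medium of the question. It had no length, no energy, no bond order. Here is the whole step with its labels: `CC(=O)[CH:2]=[N+:9]=[N-:7].C[C:3]([N+](=O)[O-])=[CH2:6]>>CC(=O)[C@@H:2]1[N:9]=[N:7][C@:3](C)([N+](=O)[O-])[CH2:6]1`. To fix the names, partner A is `CC(=O)[CH:2]=[N+:9]=[N-:7]`, which bears C2, N7 and N9, and partner B is `[CH2:6]=[C:3](C)[N+](=O)[O-]`, which bears C3 and C6.

We read the drawing together. In partner A, C2 carries the acetyl group and a hydrogen, and it is joined to N9, which is joined to the terminal N7. In partner B, C6 is the methylene end of the double bond, and C3 carries both the methyl group and the nitro group. The bond C2-C6 forms, and the bond N7-C3 forms, so a five-membered ring closes that holds C2, N9, N7, C3 and C6. On the way the bond C6-C3 drops to a single bond, and so does the bond C2-N9.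

Now the reasoning from the structures alone. The forecaster reasoned that the acetyl group would take density out of partner A and make C2 a somewhat poorer nucleophile. It thought that the nitro group should make partner B a very good acceptor, with C6 as its electrophilic end. The forecaster expected the carbon-carbon contact to carry the interaction, and it expected C6 to be the more open end since C3 bears two groups. From that it guessed a partly made carbon-carbon bond at the saddle point, while the nitrogen-carbon distance should still be long. The forecaster judged that the pairing of the two partners would keep the barrier down and would place the transition state early.

So much for the whiteboard; we turn to the optimised saddle point, where the reacting atoms form a ring of five atoms, with the acetyl carbonyl group in the s-trans arrangement relative to the bond C2-N9. We start with the carbon-carbon contact, and the geometry shows C2-C6 measuring 2.11 Å at the transition state. The forecast of 2.22 Å for C2-C6 is 0.11 Å longer than the calculated value and counts as a hit. At the end of the path this same contact has settled, with C2-C6 measuring 1.53 Å at the product end of the path.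

We move round the ring to the nitrogen end, where the structure has N7-C3 measuring 2.34 Å at the transition state. On that distance, the forecast of 2.85 Å for N7-C3 is 0.51 Å longer than the calculated value. In the finished ring we find N7-C3 measuring 1.51 Å at the product end of the path.

Lengths are one way of asking how far along the bonds are; bond orders are another. A word on definitions before we use them: bond orders are Wiberg bond orders in the IAO basis and charges are IAO charges, at B3LYP-D3(BJ)/def2-SVP. By that count, C2-C6 has made 42% of its change in bond order at the transition state, and N7-C3 has made 25% of its change in bond order. For the pair, on average the two forming bonds stand at 34% of their change in bond order. The calculation also assigns a synchronicity of 0.75 at the transition state, and along the path the bonds change in one stage. Where does that place the saddle point on the way from reactants to product? The blind forecast that the transition state would be early holds: the transition state is early.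

What remains is the height of the climb. We need a convention first: barriers are counted from the separated molecules; unless something else is named they are given in electronic energy, in the gas phase, at ωB97M-V/def2-TZVP//B3LYP-D3(BJ)/def2-SVP. It helps to see what the climb is made of at the level of the geometry. Bending the two molecules into shape has a price, and the electronic distortion energy of partner B at B3LYP-D3(BJ)/def2-SVP in the gas phase, 9.2 kcal/mol, is smaller than that of partner A, 20.5 kcal/mol. Against that price stands what the bent partners get from each other: the 20.5 kcal/mol of electronic energy to distort partner A, the 9.2 kcal/mol of electronic energy to distort partner B and the electronic interaction energy of -21.4 kcal/mol between them add up to the barrier of 8.3 kcal/mol in electronic energy above the separated molecules at B3LYP-D3(BJ)/def2-SVP in the gas phase. Charge moves between them as well, and partner A has given up 0.15 e of charge at the transition state. A continuum of acetonitrile is worth a glance too: going from the gas phase to the SMD (solvation model based on density) continuum model of acetonitrile at B3LYP-D3(BJ)/def2-SVP, in electronic energy, moves the barrier, counted from the separated molecules, by 0.1 kcal/mol, which counts as about the same.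

Then the number that was asked for. At the reference level we arrive at a barrier of 12.7 kcal/mol in electronic energy above the separated molecules at ωB97M-V/def2-TZVP//B3LYP-D3(BJ)/def2-SVP in the gas phase. Set against this, the blind forecast of 13.0 kcal/mol for the barrier in electronic energy above the separated molecules at ωB97M-V/def2-TZVP//B3LYP-D3(BJ)/def2-SVP in the gas phase lies 0.3 kcal/mol over the calculated value and counts as a hit.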